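Look at the two species as drawn before you think about any energy. The nucleophile is `[SH-:3]`, a sulfur atom that carries one hydrogen and a negative formal charge. Its partner is `Fc1ccc([CH2:8][Br:6])cc1`. What sits on C8? Two hydrogens, the bromine Br6, and a six-membered carbon ring. Where is the fluorine? On the ring carbon opposite the one that bears the methylene group, so it is not attached to any reacting atom.

Which bonds have to change to reach `Fc1ccc([CH2:8][SH:3])cc1` and `[Br-:6]`? You can read that off directly. S3-C8 forms. C8-Br6 breaks. The negative formal charge starts on sulfur and ends on bromine, and nothing in the ring is redrawn.

Now you want to ask how high the saddle point of this step lies. Stop there for a moment, and ask a second question: high in what sense, and counted from where? A barrier needs a convention, and for today it is this: unless something else is named, an energy here is an electronic energy at ωB97M-V/def2-TZVP on geometries from B3LYP-D3(BJ)/ma-def2-SVP (with p functions on hydrogen) in a conductor-like polarizable continuum model of acetonitrile, and a barrier is counted from the separated molecules; the geometries were optimised in that medium too.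

With that settled, what does the climb come to? For this displacement at C8 the calculation finds a barrier of 8.7 kcal/mol in electronic energy above the separated molecules at ωB97M-V/def2-TZVP//B3LYP-D3(BJ)/ma-def2-SVP (with p functions on hydrogen) in a conductor-like polarizable continuum model of acetonitrile.

Is that the only figure this saddle point can carry? You keep every geometry as it is and change nothing but the level at which the energy is evaluated. Set side by side, on the geometries optimised at B3LYP-D3(BJ)/ma-def2-SVP (with p functions on hydrogen), the saddle point's and those of the minima on both sides, the barrier in electronic energy above the separated molecules in a conductor-like polarizable continuum model of acetonitrile comes to 4.1 kcal/mol at B3LYP-D3(BJ)/ma-def2-SVP (with p functions on hydrogen), 2.6 kcal/mol at B3LYP-D3(BJ)/def2-TZVP, 5.7 kcal/mol at PBE0-D3(BJ)/def2-TZVP, 10.0 kcal/mol at ωB97X-D/def2-TZVP and 8.7 kcal/mol at ωB97M-V/def2-TZVP.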